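Question: for the ring opening `N[c:1]1[cH:3][o:7][c:6](=O)[nH:8]1>>N/[C:1]([CH:3]=[O:7])=[N:8]/[CH:6]=O`, say from the structures which bonds must change, then follow the path and give the place of the transition state, the sequence of the bond changes and the height of the barrier.

The reactant `N[c:1]1[cH:3][o:7][c:6](=O)[nH:8]1` is a five-membered ring made of C1, C3, O7, C6 and N8. C1 carries an amino group outside the ring. C3 carries one hydrogen and sits next to the ring oxygen O7. C6 lies between O7 and N8 and bears a carbonyl oxygen outside the ring. N8 holds the hydrogen H8. The product `N/[C:1]([CH:3]=[O:7])=[N:8]/[CH:6]=O` is an open chain. O7-C6 breaks, and that opens the ring. N8-H8 breaks and C6-H8 forms, so H8 passes from the nitrogen to the neighbouring carbon. O7 ends as the oxygen of an aldehyde group on C3, and C6 ends as a formyl group on N8. As drawn, C1-N8 and C3-O7 rise to double bonds, and C1-C3 drops to a single bond. The reacting atoms form a ring of six atoms at the transition state.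

What would one expect from the structures alone? The forecaster reasoned that a hydrogen moving across a single bond without outside help is geometrically awkward. It reasoned that the ring also gives up its cyclic stabilisation and a strong carbon-oxygen bond, so the barrier should be very high. The forecaster judged the step to cost energy overall, and it concluded that the transition state would be late. The forecaster pictured a path in two stages, in which the ring would open and the hydrogen would move only afterwards. Between the two bonds to the hydrogen, the forecaster thought that the one to nitrogen would lengthen before the one to carbon takes shape.

Now the path itself, from the reactant end. Two conventions apply throughout: the level is B3LYP-D3(BJ)/def2-SVP in the gas phase and the energies are given in electronic energy, unless something else is named; a barrier is counted from the minimum at the reactant end of the path. As to the bonds, the bond orders are of Wiberg's kind, in the IAO basis. The thing to look at near the start is where H8 stands between N8 and C6, and whether the ring is still closed: 5% into the stretch of the path in which the bonds change, the electronic energy at B3LYP-D3(BJ)/def2-SVP in the gas phase stands at 34.5 kcal/mol above the minimum at the reactant end of the path; C6-H8 is 1.63 Å long (bond order 0.05), N8-H8 is 1.07 Å long (0.81), O7-C6 is 1.46 Å long (0.94).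

Where does the top of the path lie? In the calculation, the transition state comes at 34% of the stretch of the path in which the bonds change. On the character of this saddle point, the blind forecast that the transition state would be late does not hold: judged by how far the bond changes have come, the transition state is central.

Do the bonds change one after the other? For the hydrogen and the ring bond, along the path N8-H8 changes before O7-C6, and along the path C6-H8 changes before O7-C6. The forecast that the ring would open before the hydrogen moves therefore does not hold. The blind forecast that the path would run in two stages does not hold: the path runs in one stage. Concerning the two bonds to H8, the forecast that N8-H8 would change before C6-H8 along the path stays open: the calculation does not settle it.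

At the product end the same three bonds are to be read again, now with an eye on the distance between O7 and C6: 99% into the stretch of the path in which the bonds change, the electronic energy at B3LYP-D3(BJ)/def2-SVP in the gas phase stands at 35.6 kcal/mol above the minimum at the reactant end of the path; C6-H8 is 1.11 Å long (bond order 0.87), N8-H8 is 2.06 Å long (0.01), O7-C6 is 1.99 Å long (0.15).

How high is the climb? The path passes over a barrier in electronic energy above the minimum at the reactant end of the path at B3LYP-D3(BJ)/def2-SVP in the gas phase that comes to 75.2 kcal/mol. A single-point energy on the same geometries yields a barrier in electronic energy above the minimum at the reactant end of the path at ωB97M-V/def2-TZVP//B3LYP-D3(BJ)/def2-SVP in the gas phase that comes to 77.8 kcal/mol. With respect to the height, the blind forecast of 65.0 kcal/mol for the barrier in electronic energy above the minimum at the reactant end of the path at B3LYP-D3(BJ)/def2-SVP in the gas phase lies 10.2 kcal/mol under the calculated value.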